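Take `C=[C:8](/[CH:14]=[CH:11]\C)[C:4](N)(O)[OH:1]>>N[C:4](O)=[O:1].C=[C:8]=[CH:14][CH2:11]C` as the first reaction and `C=[C:5]([C:12](C)=O)[CH:7](N)[NH2:13]>>C=[C:5]=[CH:7]N.C[C:12](=O)[NH2:13]` as the second reaction. Each drawing has one starting molecule on the left and two products on the right, and in each drawing one of the products is an allene. The other product tells you where the chain was cut: carbamic acid comes off in the first reaction and acetamide in the second reaction.

Start with the first reaction and with what goes in. The reactant is a branched diene. C8 carries a methylene end by a double bond, and from C8 the chain runs on to C14. C14 is double-bonded to C11, and C11 bears a methyl group. The third branch on C8 is C4, a carbon with an amino group and two hydroxyl groups on it, one of these being O1 with its hydrogen H1. A synthetic chemist sees at once that C4 sits at the oxidation level of a carboxylic acid, and that it becomes a carbonyl carbon once its carbon substituent is gone.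

Now the bonds. H1 leaves O1 and goes to C11: C11-H1 forms and O1-H1 breaks. C4-C8 breaks, which cuts the acid carbon off the diene. C4-O1 rises to a double bond, and that is the carbonyl group of carbamic acid. On the hydrocarbon side, C8-C14 rises to a double bond and C14-C11 drops to a single bond. The methylene end stays in place, and C8 ends as the central carbon of an allene, double-bonded on both sides. C11 is now a saturated carbon with two hydrogens, one of them the former H1, and with its methyl group and C14 as neighbours. The tail on C14 has become an ethyl group. The reacting atoms O1, H1, C11, C14, C8 and C4 form a ring of six atoms at the transition state. What is there at the end that was missing at the start is a carbonyl group, an allene and a new carbon-hydrogen bond on the chain; what has gone is the diene and the link between the acid carbon and the hydrocarbon. All barriers here stand at ωB97M-V/def2-TZVP on geometries from B3LYP-D3(BJ)/def2-SVP in the gas phase; each barrier is counted from the minimum at the reactant end of the path. A frequency calculation at B3LYP-D3(BJ)/def2-SVP gives the zero-point and thermal terms; the temperature is 298.15 K. For the first reaction, in kcal/mol: 53.1 in electronic energy, 48.1 with zero-point energy, 48.2 as an enthalpy, 48.2 as a free energy (harmonic, 1 atm), 48.0 as a free energy (low modes after Grimme, 1 M).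

The second reaction begins from a different sort of molecule. Its reactant also has a methylene end on a central carbon, here C5. C5 carries two further branches. One is C12, a ketone carbon with a methyl group and a double bond to oxygen, so that branch is an acetyl group. The other is C7, an aminal carbon with one hydrogen and two amino groups, one of them N13.

Now the bonds of this molecule. N13 moves from C7 to C12: C12-N13 forms and C7-N13 breaks. C12-C5 breaks, which takes the acetyl carbon off the central carbon. C7-C5 rises to a double bond. With the methylene end kept, C5 ends as the central carbon of an allene. The acetyl carbon keeps its methyl group and its oxygen and picks up N13 with the two hydrogens on that nitrogen, and that is acetamide. C7 keeps its hydrogen and its other amino group, so the allene comes away with an amino group on its end. The reacting atoms C12, N13, C7 and C5 form a ring of four atoms at the transition state. The ketone's carbon-oxygen double bond is drawn double on both sides, and every hydrogen stays on the atom that carried it. What is new at the end is the amide and the allene; what has gone is the aminal carbon and the link from the acetyl group to the central carbon. From electronic energy to free energy, the second reaction's barrier in kcal/mol reads 54.8 (electronic energy), 52.8 (zero-point energy added), 52.4 (enthalpy), 53.7 (free energy, harmonic, 1 atm), 53.3 (free energy, low modes after Grimme, 1 M).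

From 1 atm to 1 M neither free-energy barrier moves: in each reaction one species becomes one saddle point. What is left of the last step once the standard state is set aside, about -0.2 in the first reaction and about -0.3 kcal/mol in the second, is the low modes' treatment after Grimme.

Lay the two drawings next to each other. Both reactants are open chains, both products include an allene with a terminal methylene group, and both reactions take a carbon branch off the carbon that becomes the centre of that allene. Both times the piece that leaves has an amino group on a carbonyl carbon. The differences are just as plain. The first reaction moves a hydrogen from oxygen to carbon across a ring of six atoms; the second reaction moves a whole amino nitrogen from carbon to carbon across a ring of four atoms. In the first reaction the carbonyl group is made in the step, from a carbon with three heteroatoms on it; in the second reaction the carbonyl group is there from the start, and its carbon takes up the nitrogen. The first reaction shifts a carbon-carbon double bond along the chain, and the second reaction has no such double bond to shift. The allene of the first reaction ends with an ethyl group, that of the second reaction with an amino group. Read against the two drawings, one or more of the bonds that form or break in the first reaction end at a hydrogen atom, in the second reaction none does; both start from one molecule and end as more than one; the two are paired because their electronic barriers lie within 5.0 kcal/mol, their heavy atoms within three, they share no molecule and are not of one class. In electronic energy the second reaction's barrier is the higher by 1.7 kcal/mol, in free energy (low modes after Grimme, 1 M) by 5.3 kcal/mol: the gap has grown by 3.6 kcal/mol. Step by step, the first reaction's barrier less the second's changes by -3.0 with zero-point energy, by +0.5 on the way to enthalpy, by -1.3 on the way to free energy and by +0.2 kcal/mol in the last step: together -3.6 kcal/mol, from -1.7 kcal/mol in electronic energy to -5.3 kcal/mol in free energy (low modes after Grimme, 1 M); a plus raises the first reaction's barrier against the second's. Of the four steps zero-point energy moves the gap most; that step leads in 81 of every 100 pairs of this kind (a hydrogen at the changing bonds in one reaction alone; both from one molecule to more than one) drawn as this one is, computed alike, in which one step leads at all. With zero-point energy the first reaction's barrier changes by -5.0 and the second reaction's by -2.0 kcal/mol: the lower step, by 3.0 kcal/mol, is the first reaction's. O1-H1 is a hydroxyl bond on C4 in the drawn reactant, the one whose hydrogen ends up on C11. Above 2,500 cm-1 the first reaction has eleven modes in the reactant and ten at the saddle point, the second ten and ten; in both the first count equals the number of bonds to hydrogen atoms; the first reaction has one such mode fewer at its saddle point and one bond to hydrogen that breaks, O1-H1; the second reaction has none fewer and none that breaks. Across the bonds to hydrogen on the methyl, methylene and amino groups of both reactants and across everything else, the first reaction's zero-point step has -5.4 from the modes above 2,500 cm-1 and +0.4 kcal/mol from all other modes together, the second's +0.2 and -2.2 kcal/mol: the part of the modes above 2,500 cm-1 is the lower in the first reaction, by 5.6 kcal/mol. Our pair has its moving hydrogen in the first reaction, and the zero-point step is the lower where a hydrogen is among the atoms whose bonds form or break, as in 82 of 100 pairs of this kind; here every pair of the kind is counted, whichever step leads, and only the two zero-point steps are compared. Stretches of bonds to hydrogen make up the modes above 2,500 cm-1; the first reaction's saddle point has one such stretch fewer than the reactant, that of the bond to hydrogen that breaks, and that stretch's zero-point energy comes off the barrier; of the 5.6 kcal/mol that the modes above 2,500 cm-1 put between the two zero-point steps, all other modes together take back 2.6 kcal/mol.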